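Begin at the reactant end of the path, with two molecules on the board and all their bonds as drawn. Here is the reaction, with labels on the reacting atoms: `Clc1cccc([N:9]=[N+:1]=[N-:3])c1.CN(C)[CH:2]=[CH2:6]>>CN(C)[C@@H:2]1[N:3]=[N:1][N:9](c2cccc(Cl)c2)[CH2:6]1`. As drawn, from left to right, this step is a 1,3-dipolar cycloaddition of an azide to an alkene.

On the left you see `Clc1cccc([N:9]=[N+:1]=[N-:3])c1`. Its three nitrogen atoms form a chain. N9 is bonded to a benzene ring, and that ring also carries a chlorine atom, meta to N9. N1 is the central atom of the chain and bears a formal positive charge, and N3 stands at the open end with a formal negative charge.

On the right you see `CN(C)[CH:2]=[CH2:6]`. C2 and C6 share a double bond. C2 carries the dimethylamino group and one hydrogen, and C6 is a methylene end with two hydrogens.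

Now read the product as drawn, `CN(C)[C@@H:2]1[N:3]=[N:1][N:9](c2cccc(Cl)c2)[CH2:6]1`. Two new bonds form, N9-C6 and N3-C2, and you can trace a five-membered ring: N9 to N1, N1 to N3, N3 to C2, C2 to C6, and C6 back to N9. C6-C2 drops to a single bond, and N9-N1 drops to a single bond. C2 keeps the dimethylamino group and is now a stereocentre, and N9 keeps the chlorinated ring.

Now follow the path along its length. The path runs in one stage. The setting, unless another is named: electronic energy, B3LYP-D3(BJ)/def2-SVP, the gas phase, with a barrier measured from the complex of the two partners. The bond orders are of Wiberg's kind, in the IAO basis.

Keep your eye on two pairs of atoms: N9 with C6, and N3 with C2. Once 1% of the stretch of the path in which the bonds change lies behind, the electronic energy at B3LYP-D3(BJ)/def2-SVP in the gas phase has come to 12.8 kcal/mol above the complex of the two partners; N9-C6 measures 2.51 Å (bond order 0.06), N3-C2 measures 2.68 Å (0.05).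

Where does the transition state lie? The transition state comes at 44% of the stretch of the path in which the bonds change.

How high is it? Its height comes out as a 22.8 kcal/mol barrier at B3LYP-D3(BJ)/def2-SVP in the gas phase, in electronic energy, above the complex of the two partners. Beside that stands a 27.2 kcal/mol barrier at ωB97M-V/def2-TZVP//B3LYP-D3(BJ)/def2-SVP in the gas phase, in electronic energy, above the complex of the two partners.

Is this transition state early or late? Early or late is judged here by the bond orders: on average the two forming bonds have come 36% of their way at the transition state (early under 40%, late over 60%), which makes it early; the place on the way, in per cent of the stretch, is a second measure.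

And where do N9-C6 and N3-C2 stand once you are past the transition state? Once 97% of the stretch of the path in which the bonds change lies behind, the electronic energy at B3LYP-D3(BJ)/def2-SVP in the gas phase has come to 8.1 kcal/mol below the complex of the two partners; N9-C6 measures 1.51 Å (bond order 0.94), N3-C2 measures 1.63 Å (0.85).

From the point at 97% of that stretch the energy has 9.5 kcal/mol yet to fall to the minimum at the product end of the path. The calculation gives a -17.6 kcal/mol reaction energy at B3LYP-D3(BJ)/def2-SVP in the gas phase, in electronic energy, between the minima at the two ends of the path.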